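In `C/[N:2]=[C:5](\N)[O:4][C:6](=O)O>>C[N:2]([C:6](=O)O)[C:5](N)=[O:4]` the bond to be made is C6-N2 and the bond to be broken is C6-O4. Sorted by what happens to the bonds, this step stands with steps that start from one molecule, from two public data sets, recomputed at one level, in which likewise a carbon-nitrogen bond forms, a carbon-oxygen bond breaks, a carbon-oxygen single bond becomes a double bond and a carbon-nitrogen double bond becomes a single bond. The sorting looks at the changing bonds and at which of them share an atom, at nothing beyond in the molecule; the members hold up to 9 non-hydrogen atoms.

What is the starting molecule? It is an isourea whose oxygen carries a carboxyl group. C5 holds N2 by a double bond, O4 by a single bond and an amino group by a single bond. N2 also carries a methyl group. O4 links C5 to C6, and C6 is the carbon of the carboxyl group, with a carbonyl oxygen and a hydroxyl group of its own.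

Which atoms take part in the change? They are N2, C5, O4 and C6, and at the saddle point these reacting atoms form a ring of four atoms.

What becomes of the two bonds that hold C5 to the others? C5-O4 rises to a double bond, and C5-N2 drops to a single bond.

What is new in the product? It is a urea with O4 as the carbonyl oxygen on C5, and N2 now bears the carboxyl group through C6.

One level throughout, B3LYP-D3(BJ)/def2-SVP, gas phase, geometries and harmonic frequencies included; in this class one molecule passes through the saddle point; each barrier is taken from the minimum at the reactant end of the path. Zero-point energy is what a molecule's vibrations keep at absolute zero; a barrier takes in its change from starting point to saddle point. -1.2 kcal/mol: that is the correction of this step, whose barrier is 19.5 kcal/mol in electronic energy and 18.3 kcal/mol with zero-point energy. In the 46 steps counted for this class the median correction is -2.1 kcal/mol, four in five from -3.1 kcal/mol to -1.1 kcal/mol; this step's correction lies inside that range. For a further step of the class: its electronic barrier less 2.1 kcal/mol, margin 1.0 kcal/mol: enough in at least four of five counted steps. 19.5 kcal/mol less 2.1 kcal/mol leaves 17.4 kcal/mol; computed: 18.3 kcal/mol; the gap, 0.9 kcal/mol, lies inside the margin.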